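In the drawing `C[N+:1](C)([O-:4])[CH2:3][C:9]#[C:2]C1CCCC1>>C[N:1](C)[O:4][C:2](C1CCCC1)=[C:9]=[CH2:3]`, the reactant is a neutral molecule that carries two formal charges: N1 bears two methyl groups and a plus charge, O4 sits on N1 with a minus charge, and the methylene carbon C3 joins N1 to the alkyne carbon C9. At the far end of the alkyne, C2 carries a cyclopentyl ring. As drawn, from left to right, this step is a [2,3] shift of propargylamine N-oxides to O-allenyl hydroxylamines. Oxygen O4 gains a new partner as C2-O4 forms, and N1 loses its carbon chain as C3-N1 breaks. C9-C3 rises to a double bond, and C2-C9, a triple bond in the reactant, is a double bond in the product. What is new in the product is an allene running from C2 through C9 to C3: C2 now bears O4 and the cyclopentyl ring, C3 is a terminal methylene, and O4 links C2 to an uncharged N1.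

Both barriers are electronic energies in the gas phase, counted from the reactant at its lowest located minimum, on geometries from B3LYP-D3(BJ)/def2-SVP. Between B3LYP/def2-SVP and B3LYP-D3(BJ)/def2-SVP this step's barrier moves by -0.5 kcal/mol: from 13.6 kcal/mol to 13.1 kcal/mol. The moves of 36 steps computed alike in its class have the median 0.0 kcal/mol; eight of ten are found in the span from -1.3 kcal/mol to +0.3 kcal/mol: this step lies inside that span. The class's median move is small, 0.0 kcal/mol, so it is the allowance that counts; for a next step of this class computed alike, add the class's median to its barrier at B3LYP/def2-SVP and allow 1.3 kcal/mol either way for the barrier at B3LYP-D3(BJ)/def2-SVP: no fewer than eight of ten counted steps lay within the allowance. Left as they are, this step's two barriers are 0.5 kcal/mol apart; the sum with the median, 13.6 kcal/mol, is 0.5 kcal/mol off, within the allowance. The 36 steps counted include this step. B3LYP-D3(BJ)/def2-SVP puts this step's barrier too low: on the same geometries ωB97M-V/def2-TZVP gives 22.5 kcal/mol.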